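The case is a diene with six reacting carbons, `CC[C:6]([CH2:1][CH2:2][CH:5]=[CH2:4])=[CH2:7]`, which passes into `CC[C:6](=[CH2:1])[CH2:7][CH2:4][CH:5]=[CH2:2]`. Read as drawn, C6 is the one reacting carbon without hydrogen: it bears an ethyl group, a double bond to the terminal methylene C7 and a single bond to the methylene C1. C1 is joined to a further methylene, C2, and C2 to C5, which carries one hydrogen and a double bond to the terminal methylene C4. The chain thus holds two terminal alkene ends, C7 and C4, held apart by the saturated link between C1 and C2.

Setting the two drawings side by side gives the bond changes. C4-C7 forms. C2-C1 breaks. C5-C2 rises to a double bond, and C1-C6 rises to a double bond. C4-C5 drops to a single bond, and C6-C7 drops to a single bond. Without the labels the product is written exactly as the reactant, `C=CCCC(=C)CC`; the ethyl group remains on C6 throughout. The six reacting atoms form a ring of six at the transition state, in a chair shape.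

Three matters are left open by the drawings. Where along the path does the transition state lie? Do the forming and the breaking bond change as a pair or in sequence? How high is the barrier?

Two conventions are needed for what comes next. On energies, unless something else is named, an energy here is an electronic energy at B3LYP-D3(BJ)/def2-SVP in the gas phase, and a barrier is counted from the minimum at the reactant end of the path. On the electronic descriptors, the charges are IAO charges and the bond orders are of Wiberg's kind, in the IAO basis.

The path is taken from the reactant end, and the pair of distances to watch is that between the two terminal methylenes and that across the saturated link. The calculation gives that at 24% of the stretch of the path in which the bonds change the electronic energy at B3LYP-D3(BJ)/def2-SVP in the gas phase is 21.8 kcal/mol above the minimum at the reactant end of the path, with C4-C7 at 2.32 Å (bond order 0.17), C2-C1 at 1.74 Å (0.84).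

The next thing to look for is the top of the profile and the state of the two bonds there. According to the calculation, the transition state comes at 50% of the stretch of the path in which the bonds change, and judged by how far the bond changes have come, the transition state is central. On the question of sequence, C2-C1 and C4-C7 are about equally far along at the transition state. As to the profile as a whole, the path runs in one stage.

For the height of the profile the calculation gives a barrier of 32.8 kcal/mol in electronic energy above the minimum at the reactant end of the path at B3LYP-D3(BJ)/def2-SVP in the gas phase. The calculation also gives a barrier of 38.2 kcal/mol in electronic energy above the minimum at the reactant end of the path at ωB97M-V/def2-TZVP//B3LYP-D3(BJ)/def2-SVP in the gas phase.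

What remains is the product end of the stretch, where the same two distances are read again. The calculation gives that at 100% of the stretch of the path in which the bonds change the electronic energy at B3LYP-D3(BJ)/def2-SVP in the gas phase is 11.1 kcal/mol above the minimum at the reactant end of the path, with C4-C7 at 1.58 Å (bond order 0.94), C2-C1 at 2.62 Å (0.05).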